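In `c1ccc([N-:4][N+:3]#[CH:7])cc1.c1ccc([C:5]#[CH:2])nc1>>c1ccc(-[n:4]2[n:3][cH:7][c:5](-c3ccccn3)[cH:2]2)cc1` two bonds have to be made, C7-C5 and N4-C2, and no drawn bond has to break outright. The bonds C7-N3 and C5-C2 are drawn triple on the left and stand inside the new ring on the right. The step drawn here, read from left to right, is a 1,3-dipolar cycloaddition of a nitrile imine to an alkyne.

On the left, N4 carries the negative formal charge and the phenyl group, N3 carries the positive formal charge, and C7 carries a hydrogen. C5 carries the pyridine ring, attached through the ring carbon next to the pyridine nitrogen, and C2 carries a hydrogen. The new bonds therefore join C7 to the substituted alkyne carbon and N4 to the terminal alkyne carbon. The product is neutral as drawn and holds a five-membered ring with two adjacent nitrogens, a phenyl group on one of them and the pyridine ring on a carbon.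

The saddle point of this step and the minima on both sides were optimised at B3LYP-D3(BJ)/def2-SVP. Every other level discussed here is a single point on those structures. What is open can be put as questions. How high is the barrier at each level? What does going from the level of the geometry to each other level do to that number? What does the dispersion term contribute? And what is the energy of the whole step at each level? The setting, unless another is named: electronic energy, B3LYP-D3(BJ)/def2-SVP, the gas phase, with a barrier measured from the separated molecules.

Take the shifts level by level. Set against B3LYP-D3(BJ)/def2-SVP, B3LYP/6-31G(d)//B3LYP-D3(BJ)/def2-SVP raises the barrier, counted from the separated molecules, by 5.1 kcal/mol; both barriers are in electronic energy in the gas phase. The dispersion term has an entry of its own: at B3LYP-D3(BJ)/def2-SVP, in electronic energy, the D3(BJ) dispersion term lowers the barrier, counted from the separated molecules, by 6.1 kcal/mol. Next, set against B3LYP-D3(BJ)/def2-SVP, M06-2X/def2-TZVP//B3LYP-D3(BJ)/def2-SVP raises the barrier, counted from the separated molecules, by 4.7 kcal/mol; both barriers are in electronic energy in the gas phase. With the single point after that, set against B3LYP-D3(BJ)/def2-SVP, PBE0-D3(BJ)/def2-TZVP//B3LYP-D3(BJ)/def2-SVP raises the barrier, counted from the separated molecules, by 1.6 kcal/mol; both barriers are in electronic energy in the gas phase. For the remaining level, set against B3LYP-D3(BJ)/def2-SVP, ωB97X-D/def2-SVP//B3LYP-D3(BJ)/def2-SVP raises the barrier, counted from the separated molecules, by 2.6 kcal/mol; both barriers are in electronic energy in the gas phase.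

Now the barriers themselves, in that same order of levels. Keeping the structures of the saddle point and of the minima on both sides as B3LYP-D3(BJ)/def2-SVP gave them, the barrier in electronic energy above the separated molecules in the gas phase is 2.7 kcal/mol at B3LYP-D3(BJ)/def2-SVP, 7.8 kcal/mol at B3LYP/6-31G(d), 8.8 kcal/mol at B3LYP/def2-SVP, 7.4 kcal/mol at M06-2X/def2-TZVP, 4.3 kcal/mol at PBE0-D3(BJ)/def2-TZVP and 5.3 kcal/mol at ωB97X-D/def2-SVP.

The energy of the whole step remains, taken in the same order. The level of the geometry gives a reaction energy of -112.2 kcal/mol between the separate, relaxed molecules of the two sides, in electronic energy at B3LYP-D3(BJ)/def2-SVP in the gas phase, and the next single point gives a reaction energy of -106.6 kcal/mol between the separate, relaxed molecules of the two sides, in electronic energy at B3LYP/6-31G(d)//B3LYP-D3(BJ)/def2-SVP in the gas phase. The following pair of levels gives a reaction energy of -105.7 kcal/mol between the separate, relaxed molecules of the two sides, in electronic energy at B3LYP/def2-SVP//B3LYP-D3(BJ)/def2-SVP in the gas phase and a reaction energy of -110.2 kcal/mol between the separate, relaxed molecules of the two sides, in electronic energy at M06-2X/def2-TZVP//B3LYP-D3(BJ)/def2-SVP in the gas phase. The closing pair gives a reaction energy of -116.4 kcal/mol between the separate, relaxed molecules of the two sides, in electronic energy at PBE0-D3(BJ)/def2-TZVP//B3LYP-D3(BJ)/def2-SVP in the gas phase and a reaction energy of -121.2 kcal/mol between the separate, relaxed molecules of the two sides, in electronic energy at ωB97X-D/def2-SVP//B3LYP-D3(BJ)/def2-SVP in the gas phase.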